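`Nc1no[cH:8]c1[NH2:7]`

N7-H8 has to be made and C8-H8 has to be broken in `Nc1no[cH:8]c1[NH2:7]>>Nc1no[c-:8]c1[NH3+:7]`. This step is classed by the bonds that change in it: a hydrogen-nitrogen bond forms and a carbon-hydrogen bond breaks; the other members are steps that start from one molecule, taken from two public data sets and computed anew, that share this pattern. For the class it counts which bonds change and which of them share an atom, nothing else in the molecule; no member has more than 9 non-hydrogen atoms.

What is the starting molecule? It is a neutral five-membered ring of three carbons, one nitrogen and one oxygen, with the ring nitrogen and the ring oxygen bonded to each other. Two of the ring carbons bear amino groups.

What sits at the reacting atoms? C8 is the ring carbon bonded to the ring oxygen, and H8 is the one hydrogen it carries. N7 is the nitrogen of an amino group with two hydrogens. Its ring carbon is the other ring neighbour of C8, and the second amino group stands on the next carbon along, beside the ring nitrogen.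

How are the two reacting atoms linked? C8 and N7 are both bonded to the same ring carbon, so H8 crosses between two neighbours of that carbon.

What is new in the product? N7 now bears three hydrogens, the former H8 among them, and a formal positive charge. C8 bears no hydrogen and a formal negative charge.

Measured from the minimum at the reactant end of the path, the two barriers share one level, B3LYP-D3(BJ)/def2-SVP in the gas phase, which also gave geometries and harmonic frequencies; in this class one molecule passes through the saddle point. The energy that vibrations keep at absolute zero, the zero-point energy, differs between starting point and saddle point: that difference is added to the electronic barrier. This step has an electronic barrier of 76.7 kcal/mol; with zero-point energy it stands at 73.9 kcal/mol: a correction of -2.8 kcal/mol. Counted over 197 of the class's steps, the correction has a median of -3.7 kcal/mol; the middle four fifths reach from -4.3 kcal/mol to -3.2 kcal/mol; the step told here lies over that range. On a further step of the class take 3.7 kcal/mol off the electronic barrier and keep a margin of 0.6 kcal/mol: that held in at least four of five counted steps. For this step the median correction gives 73.0 kcal/mol, the computed barrier 73.9 kcal/mol: a gap of 0.9 kcal/mol, outside the margin.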